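Bonds to make and break in `[CH:4]#[N+:6][CH2-:2].O=[N+]([O-])c1ccc(C[C:7]#[CH:9])cc1>>O=[N+]([O-])c1ccc(C[C:7]2=[CH:9][CH:4]=[N:6][CH2:2]2)cc1`: C4-C9 and C2-C7 form, and no pair of atoms joined on the left comes apart. As drawn, from left to right, this step is a 1,3-dipolar cycloaddition of a nitrile ylide to an alkyne. The left side holds two molecules. One is the nitrile ylide, a chain of three heavy atoms with N6 in the middle and C4 and C2 at its ends. C4 carries one hydrogen and is triple-bonded to N6, which bears the formal plus charge. C2 is a methylene end and bears the formal minus charge. The other molecule is a terminal alkyne with a triple bond between C7 and C9. C9, the terminal carbon, carries one hydrogen. C7 carries a methylene group, and that methylene links it to a benzene ring with a nitro group para to the link. The right side is one molecule, built on a five-membered ring of C7, C9, C4, N6 and C2. C4-C9 joins the hydrogen-bearing end of the ylide to the terminal carbon of the alkyne. C2-C7 joins the methylene end of the ylide to the alkyne carbon that carries the benzylic methylene. C9-C7 is a double bond in the ring, where the alkyne had a triple bond. N6 has a double bond to C4 in place of its triple bond, and the formal charges at N6 and C2 are gone. The class is one in which two molecules become one; a reaction energy here is the product side's energy less the reactant side's, taken between the separate, relaxed molecules of the two sides; everything here is at B3LYP-D3(BJ)/def2-SVP in the gas phase, the geometries and harmonic frequencies too. The correction of this step is +6.4 kcal/mol: its reaction energy is -93.1 kcal/mol in electronic energy and -86.7 kcal/mol with zero-point energy. Zero-point energy is what vibrations hold even at absolute zero; two molecules end as one, so free motion has turned into further vibrations, and the product side holds more zero-point energy. Leaving the class aside and counting all 22,029 computed steps in which two molecules become one, none larger than 28 non-hydrogen atoms, the median correction is +4.5 kcal/mol, four in five from +3.4 kcal/mol to +5.6 kcal/mol; a step of an unknown class can go by this: add 4.5 kcal/mol to its electronic reaction energy, give or take 1.1 kcal/mol. That count is mostly of cycloadditions, though, and a whole class of any kind can lie outside its margin. Counting this class alone, 296 steps give a median correction of +5.7 kcal/mol, four in five between +5.4 kcal/mol and +6.4 kcal/mol; the step told here stands at the upper end of that range. For a further step of the class: add 5.7 kcal/mol to its electronic reaction energy to obtain the one with zero-point energy; margin 0.7 kcal/mol (how far that range reaches from its median); it is the correction's spread that the margin measures: how accurate the reaction energy is at this level is another matter. On this step, by the count of molecules alone, -93.1 kcal/mol plus 4.5 kcal/mol gives -88.6 kcal/mol, 1.9 kcal/mol from the computed -86.7 kcal/mol: outside the count's margin of 1.1 kcal/mol. By the class's rule the estimate is -93.1 kcal/mol plus 5.7 kcal/mol, or -87.4 kcal/mol: a gap of 0.7 kcal/mol to the computed -86.7 kcal/mol, inside that rule's margin of 0.7 kcal/mol; the nearer estimate is the class's.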